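Student: Given `C=C(C)CCC[C@]1(C)C2=CCC[C@](C)([CH2:6][C@@H:7](C3=CC(=O)O[C@H]3O)[O:9][C:2](C)=[O:8])[C@H]2CC[C@H]1C>>C=C(C)CCC[C@]1(C)C2=CCC[C@](C)(/[CH:6]=[CH:7]/C3=CC(=O)O[C@H]3O)[C@H]2CC[C@H]1C.C[C:2](=[O:9])[OH:8]`, what has to happen to the bonds, and how high is the barrier?

Tutor: Begin with the bonds drawn as changing. O8-H6 forms, while C7-O9 and C6-H6 break. This is a loss of acetic acid from an acetate.

Now read the neighbours of those atoms. H6 sits on C6, a carbon with two hydrogens, bonded to C7 and to a ring carbon that carries a methyl group. C7 carries O9, one hydrogen and a carbon of the five-membered ring, and that ring carbon is part of a carbon-carbon double bond. O9 is joined to C2, and C2 also carries a methyl group and the doubly bonded O8. So the oxygen that takes H6 is O8 and the oxygen that leaves C7 is O9: two different atoms on the same C2. In the acid on the right, O9 is the doubly bonded oxygen and O8 carries the former H6, so C2-O8 becomes single and O9-C2 rises to a double bond. C6-C7 becomes double as well.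

For what follows, bond orders are Wiberg values, from GFN2-xTB. So we have some questions to put. How long are the three bonds at the transition state? What are their bond orders? What does the structure look like around C2?

Two of the three bonds are present on the left of the drawing, with C7-O9 measuring 1.45 Å at the start of the path and C6-H6 measuring 1.09 Å at the path's reactant end. The saddle point shows 1.47 Å for O8-H6 and 2.19 Å for C7-O9 and 1.23 Å for C6-H6. The acid on the right has O8-H6 of length 0.98 Å at the product end.

Now the bonding in the saddle point structure. It carries a C6-H6 bond order of 0.52 in the transition structure, a C7-O9 bond order of 0.19 and an O8-H6 bond order of 0.26. Around C2 the same structure has a C2-O8 bond order of 1.46 and an O9-C2 bond order of 1.43. Between the two carbons that lose their substituents there is a C6-C7 bond order of 1.35.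

That leaves the energy: how high is the step, and where does it finish? Behind structures and energies stands OrbMol v2, which is a neural network potential. The potential stands in for ωB97M-V/def2-TZVPD. Every electronic energy carries a correction from a small network taught on similar steps at the potential's target DFT level. Throughout, the scale is gas-phase free energy (1 atm, 298 K, Grimme's treatment of low modes), from the starting minimum. For this step the calculation returns a barrier of 39.2 kcal/mol. The two sides of the drawing are separated by a 0.8 kcal/mol reaction energy, between the path's two minima, with the products still together as one complex. A single initial conformer lies behind the barrier. Not drawn is a hydrogen bond at the transition state and at the end, from a hydroxyl hydrogen to O9. The thermal terms come from the potential without the correction.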